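`CC(C)(C)/[CH:4]=[CH:8]/[CH2:9][N:2]=[N+:7]=[N-:3]>>CC(C)(C)[C@@H:4]([CH:8]=[CH2:9])[N:3]=[N+:7]=[N-:2]`

`c1cc(/[CH:4]=[CH:8]/[CH2:9][N:2]=[N+:7]=[N-:3])ccn1>>c1cc([C@@H:4]([N:3]=[N+:7]=[N-:2])[CH:8]=[CH2:9])ccn1`

Read from left to right, both reactions drawn here are of one class: each is a [3,3]-sigmatropic shift of an allylic azide (Winstein rearrangement).

The single change between the two structures is the group on C4: a tert-butyl group in the tert-butyl member, a 4-pyridyl ring in the 4-pyridyl member, joined to C4 through the ring carbon opposite the ring nitrogen. All other atoms are common to both reactants. Each reactant is an allylic azide with the carbon chain C4, C8, C9: C4 and C8 share a double bond, drawn trans, and C9 is a methylene carbon bonded to N2. The azide unit runs N2, N7, N3, with N7 as its central, positively charged nitrogen and N3 as its free end, which carries the negative charge. In both members the N3-C4 bond forms and the N2-C9 bond breaks. C8-C4 drops to a single bond, and C9-C8 rises to a double bond. The varied group stands directly on C4, an atom of the new N3-C4 bond, and two bonds away from C9, where the N2-C9 bond breaks. Each product is again an allylic azide: N3 is bonded to C4, N2 is the free end, C8 and C9 form a terminal vinyl group, and C4 is a stereocentre bearing hydrogen, the azide, the vinyl group and the varied group.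

No lower barrier is named where the two lie within 1.0 kcal/mol; the numbers compared are barriers at B3LYP-D3(BJ)/def2-SVP in the gas phase; for either member a barrier is the height above the reactant at its lowest located minimum; no structure is optimised anew for the other kind of energy: geometries and harmonic frequencies are those of B3LYP-D3(BJ)/def2-SVP; a free energy here means 298.15 K and an ideal gas at 1 atm for every molecule. For the tert-butyl member the barrier in electronic energy is 23.5 kcal/mol, for the 4-pyridyl member it is 26.0 kcal/mol: the tert-butyl member has the lower barrier, by 2.5 kcal/mol. The tert-butyl member comes to a barrier of 24.1 kcal/mol in free energy, the 4-pyridyl member to one of 26.0 kcal/mol; the gap is 1.9 kcal/mol, and the lower barrier is the tert-butyl member's. The change from electronic energy to free energy moves the tert-butyl member's barrier by +0.6 kcal/mol and the 4-pyridyl member's by 0.0 kcal/mol; with its sign, as the 4-pyridyl member's barrier less the tert-butyl member's, the gap reads +2.5 kcal/mol and then +1.9 kcal/mol: a move of 0.6 kcal/mol. Across 107 counted pairs of 83 reactions in this class, barriers move by 0.1 kcal/mol in the median, gaps by 0.3 kcal/mol, each taken without its sign; in eight of ten pairs the gap moves by 0.6 kcal/mol at most; where the gap is called in electronic energy, in 93 pairs, the order holds in free energy in 88, turns in none and is too close to call in 5; the count takes in this pair too. When a further pair of the class is taken up, what the gap is in electronic energy serves as the estimate in free energy, and eight of ten stay within 0.6 kcal/mol of that; a barrier's own median move, 0.1 kcal/mol, does not exceed a gap's 0.3 kcal/mol; these numbers leave aside how near the harmonic treatment comes to the truth. Worked on this pair: a move of 0.6 kcal/mol, within the allowance of 0.6 kcal/mol; the tert-butyl member has the lower barrier in electronic energy and in free energy alike: the order holds.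

How often such an estimate holds was counted on some computed cases of the class; for further cases it may hold less often.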